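In `COC[C:7]1=[CH:2][C@@H:1]([Si:3](C)(C)C)[CH:4]=[CH:8]1>>COC[C:7]1=[CH:8][C@H:4]([Si:3](C)(C)C)[CH:1]=[CH:2]1` we have two bonds to keep our eyes on: Si3-C4 forms and Si3-C1 breaks. Let us read the ring on the board. It has five atoms, C1, C2, C7, C8 and C4. The trimethylsilyl group stands on C1, which also carries one hydrogen, and C7 bears the methoxymethyl group. On the left, the double bonds are C7-C2 and C4-C8. On the right, the silyl group stands on C4, C1-C2 rises to a double bond, C8-C7 rises to a double bond, C4-C8 drops to a single bond and C7-C2 drops to a single bond.

The step drawn here, read from left to right, is a [1,5]-sigmatropic shift of a silyl group around a cyclopentadiene ring.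

The saddle point and the minima on both sides come from an optimisation at B3LYP-D3(BJ)/def2-SVP, and each other level we write up is a single point on those structures. How high is the barrier at the geometry's own level? What does each other level give for it, and for the energy between the two sides? By how much does each level differ from the geometry's own?

Before any energy goes on the board, our convention: unless something else is named, an energy here is an electronic energy at B3LYP-D3(BJ)/def2-SVP in the gas phase, and a barrier is counted from the reactant at its lowest located minimum.

In the calculation, the geometry's own level carries a barrier in electronic energy above the reactant at its lowest located minimum at B3LYP-D3(BJ)/def2-SVP in the gas phase that comes to 15.0 kcal/mol. Beside it we write a barrier in electronic energy above the reactant at its lowest located minimum at B3LYP-D3(BJ)/6-31G(d)//B3LYP-D3(BJ)/def2-SVP in the gas phase that comes to 15.0 kcal/mol. A new line starts with a barrier in electronic energy above the reactant at its lowest located minimum at M06-2X/6-31G(d)//B3LYP-D3(BJ)/def2-SVP in the gas phase that comes to 12.5 kcal/mol. Under it goes a barrier in electronic energy above the reactant at its lowest located minimum at M06-2X/6-311+G(d,p)//B3LYP-D3(BJ)/def2-SVP in the gas phase that comes to 13.0 kcal/mol. The next line holds a barrier in electronic energy above the reactant at its lowest located minimum at ωB97X-D/6-311+G(d,p)//B3LYP-D3(BJ)/def2-SVP in the gas phase that comes to 15.5 kcal/mol. Our last entry here is a barrier in electronic energy above the reactant at its lowest located minimum at ωB97M-V/def2-TZVP//B3LYP-D3(BJ)/def2-SVP in the gas phase that comes to 13.6 kcal/mol.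

Now the two sides of the step, taken in the same order of levels. We begin with a reaction energy in electronic energy between the separate, relaxed molecules of the two sides at B3LYP-D3(BJ)/def2-SVP in the gas phase that comes to -0.5 kcal/mol. Beside it goes a reaction energy in electronic energy between the separate, relaxed molecules of the two sides at B3LYP-D3(BJ)/6-31G(d)//B3LYP-D3(BJ)/def2-SVP in the gas phase that comes to -0.6 kcal/mol. The new line starts with a reaction energy in electronic energy between the separate, relaxed molecules of the two sides at M06-2X/6-31G(d)//B3LYP-D3(BJ)/def2-SVP in the gas phase that comes to -0.6 kcal/mol. Under it we put a reaction energy in electronic energy between the separate, relaxed molecules of the two sides at M06-2X/6-311+G(d,p)//B3LYP-D3(BJ)/def2-SVP in the gas phase that comes to -0.7 kcal/mol. Next comes a reaction energy in electronic energy between the separate, relaxed molecules of the two sides at ωB97X-D/6-311+G(d,p)//B3LYP-D3(BJ)/def2-SVP in the gas phase that comes to -0.7 kcal/mol. We close this column with a reaction energy in electronic energy between the separate, relaxed molecules of the two sides at ωB97M-V/def2-TZVP//B3LYP-D3(BJ)/def2-SVP in the gas phase that comes to -0.8 kcal/mol.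

We return to the barrier and set each level against the geometry's own. We take the new basis set on the same line: in electronic energy in the gas phase, the change from B3LYP-D3(BJ)/def2-SVP to B3LYP-D3(BJ)/6-31G(d)//B3LYP-D3(BJ)/def2-SVP moves the barrier, counted from the reactant at its lowest located minimum, by 0.0 kcal/mol, which counts as about the same. On the next line, in electronic energy in the gas phase, the change from B3LYP-D3(BJ)/def2-SVP to M06-2X/6-31G(d)//B3LYP-D3(BJ)/def2-SVP lowers the barrier, counted from the reactant at its lowest located minimum, by 2.5 kcal/mol. Under that entry, in electronic energy in the gas phase, the change from B3LYP-D3(BJ)/def2-SVP to M06-2X/6-311+G(d,p)//B3LYP-D3(BJ)/def2-SVP lowers the barrier, counted from the reactant at its lowest located minimum, by 2.0 kcal/mol. For the line after it, in electronic energy in the gas phase, the change from B3LYP-D3(BJ)/def2-SVP to ωB97X-D/6-311+G(d,p)//B3LYP-D3(BJ)/def2-SVP moves the barrier, counted from the reactant at its lowest located minimum, by 0.5 kcal/mol, which counts as about the same. And for our last entry, in electronic energy in the gas phase, the change from B3LYP-D3(BJ)/def2-SVP to ωB97M-V/def2-TZVP//B3LYP-D3(BJ)/def2-SVP lowers the barrier, counted from the reactant at its lowest located minimum, by 1.4 kcal/mol.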